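How high is the barrier of this step, when one saddle point can be quoted as so many different numbers?

Let us start with what is drawn: `COC[CH2:5][OH:4].Fc1cccc([N:2]=[CH2:1])c1>>COC[CH:5]=[O:4].Fc1cccc([NH:2][CH3:1])c1`. On the left, C5 carries the hydroxyl oxygen O4, the hydrogen H5 and a methoxymethyl group. On the imine, C1 is a bare methylene end, and N2 bears an aryl ring with a fluorine meta to the nitrogen. H5-C1 and H4-N2 form, and H5-C5 and O4-H4 break. C5-O4 rises to a double bond, and C1-N2 drops to a single bond.

As drawn, from left to right, this step is an uncatalysed transfer of two hydrogens from an alcohol to an imine.

The forecaster pictured H5 and H4 passing together to C1 and N2 in a single cyclic arrangement. It reasoned that neutral partners would have no stabilization for zwitterionic character, and that both hydrogens should travel more or less synchronously. The forecaster judged that the effects of the methoxymethyl group would roughly cancel. It thought the fluorine would make N2 a slightly poorer proton acceptor and C1 a slightly better hydride acceptor. The forecaster reasoned that reducing the imine should gain more than oxidising the alcohol would cost. It thought conjugation with the aryl ring would trim that gain a little, and it expected the balance to come out slightly downhill.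

Before any height, we fix the terms: the level is ωB97M-V/def2-TZVP//B3LYP-D3(BJ)/def2-SVP in the gas phase, the energies are given in electronic energy and a barrier is counted from the separated molecules, unless something else is named. The calculation finds a 28.6 kcal/mol barrier in electronic energy above the separated molecules at ωB97M-V/def2-TZVP//B3LYP-D3(BJ)/def2-SVP in the gas phase. The blind forecast of 33.0 kcal/mol for the barrier in electronic energy above the separated molecules at ωB97M-V/def2-TZVP//B3LYP-D3(BJ)/def2-SVP in the gas phase was 4.4 kcal/mol too high.

Now we walk through the kinds of energy for this same saddle point. The zero-point correction gives a 26.2 kcal/mol barrier in electronic energy with zero-point energy above the separated molecules at ωB97M-V/def2-TZVP//B3LYP-D3(BJ)/def2-SVP in the gas phase. Then comes a 25.5 kcal/mol barrier in enthalpy above the separated molecules at ωB97M-V/def2-TZVP//B3LYP-D3(BJ)/def2-SVP in the gas phase. With free energy, the saddle point has a 39.0 kcal/mol barrier in free energy (harmonic, 1 atm) above the separated molecules at ωB97M-V/def2-TZVP//B3LYP-D3(BJ)/def2-SVP in the gas phase. Grimme's treatment of the low modes gives a 40.1 kcal/mol barrier in free energy (low modes after Grimme, 1 atm) above the separated molecules at ωB97M-V/def2-TZVP//B3LYP-D3(BJ)/def2-SVP in the gas phase.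

The standard state of a dissolved species is the reference concentration at which its free energy is counted. On that footing the calculation has a 37.2 kcal/mol barrier in free energy (harmonic, 1 M) above the separated molecules at ωB97M-V/def2-TZVP//B3LYP-D3(BJ)/def2-SVP in the gas phase. Beside it stands a 38.2 kcal/mol barrier in free energy (low modes after Grimme, 1 M) above the separated molecules at ωB97M-V/def2-TZVP//B3LYP-D3(BJ)/def2-SVP in the gas phase.

Next, keep the geometries and change the method: level after level on the same structures (the saddle point and the minima on both sides, from B3LYP-D3(BJ)/def2-SVP), the barrier in electronic energy above the separated molecules in the gas phase reads 17.0 kcal/mol at B3LYP-D3(BJ)/def2-SVP, 25.7 kcal/mol at M06-2X/6-31G(d), 21.3 kcal/mol at ωB97X-D/def2-SVP, 26.6 kcal/mol at ωB97X-D/def2-TZVP and 28.6 kcal/mol at ωB97M-V/def2-TZVP. Set against the geometry's own level, the shifts are plain to state. In electronic energy in the gas phase, the change from B3LYP-D3(BJ)/def2-SVP to M06-2X/6-31G(d)//B3LYP-D3(BJ)/def2-SVP raises the barrier, counted from the separated molecules, by 8.7 kcal/mol. In electronic energy in the gas phase, the change from B3LYP-D3(BJ)/def2-SVP to ωB97X-D/def2-SVP//B3LYP-D3(BJ)/def2-SVP raises the barrier, counted from the separated molecules, by 4.3 kcal/mol. In electronic energy in the gas phase, the change from B3LYP-D3(BJ)/def2-SVP to ωB97X-D/def2-TZVP//B3LYP-D3(BJ)/def2-SVP raises the barrier, counted from the separated molecules, by 9.6 kcal/mol.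

Solvent comes at the end of this walk. Going from the gas phase to a conductor-like polarizable continuum model of acetonitrile at B3LYP-D3(BJ)/def2-SVP, in electronic energy, raises the barrier, counted from the separated molecules, by 1.1 kcal/mol. Going from the gas phase to the SMD (solvation model based on density) continuum model of acetonitrile at B3LYP-D3(BJ)/def2-SVP, in electronic energy, moves the barrier, counted from the separated molecules, by 0.7 kcal/mol: the two values count as about the same. Going from the gas phase to a conductor-like polarizable continuum model of toluene at B3LYP-D3(BJ)/def2-SVP, in electronic energy, moves the barrier, counted from the separated molecules, by 0.7 kcal/mol: the two values count as about the same. Going from the gas phase to the SMD (solvation model based on density) continuum model of toluene at B3LYP-D3(BJ)/def2-SVP, in electronic energy, moves the barrier, counted from the separated molecules, by 0.7 kcal/mol: the two values count as about the same.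

What remains is where the step leads. The path has a reaction energy of -10.0 kcal/mol in electronic energy between the minima at the two ends of the path at ωB97M-V/def2-TZVP//B3LYP-D3(BJ)/def2-SVP in the gas phase. The geometry's own level has a reaction energy of -12.1 kcal/mol in electronic energy between the minima at the two ends of the path at B3LYP-D3(BJ)/def2-SVP in the gas phase. The free molecules have a reaction energy of -7.8 kcal/mol in electronic energy between the separate, relaxed molecules of the two sides at ωB97M-V/def2-TZVP//B3LYP-D3(BJ)/def2-SVP in the gas phase. The blind forecast of -4.0 kcal/mol for the reaction energy in electronic energy between the separate, relaxed molecules of the two sides at ωB97M-V/def2-TZVP//B3LYP-D3(BJ)/def2-SVP in the gas phase was 3.8 kcal/mol too high.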